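`C[Si](C)(C)[C:8]#[N+:3][O-:4].C[C:7]#[C:9]Br>>C[Si](C)(C)[c:8]1[n:3][o:4][c:7](C)[c:9]1Br`

`Clc1cccc([C:8]#[N+:3][O-:4])c1.C[C:7]#[C:9]Br>>C[c:7]1[o:4][n:3][c:8](-c2cccc(Cl)c2)[c:9]1Br`

As drawn, from left to right, either reaction is a 1,3-dipolar cycloaddition of a nitrile oxide to an alkyne.

The one change between the two drawings is the group on C8. The trimethylsilyl member carries a trimethylsilyl group there, a silicon atom with three methyl groups, bonded to C8 through the silicon. The 3-chlorophenyl member carries a benzene ring there, with chlorine at the meta position to C8. Everything else is shared. Each nitrile oxide is a chain of three atoms: C8 is triple-bonded to N3, which carries the positive charge, and N3 is bonded to O4, which carries the negative charge. The alkyne partner is the same in both reactions: C7 carries a methyl group, C9 carries a bromine, and C7 and C9 share a triple bond. Two bonds form, C8-C9 and O4-C7, and nothing breaks apart as drawn. C8-N3 and C9-C7 stay in the product as ring bonds, and the charges on N3 and O4 are gone. The changed group sits directly on a reacting atom: C8 is one end of the new bond C8-C9. Each product is an isoxazole, a ring of five atoms in the order O4, N3, C8, C9, C7. It has the changed group on C8, bromine on C9 and methyl on C7.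

The level B3LYP-D3(BJ)/def2-SVP and the gas phase apply to every barrier here; both kinds of energy rest on the geometries computed at B3LYP-D3(BJ)/def2-SVP, and the harmonic frequencies are computed there too; which barrier is the lower is said only for gaps over 1.0 kcal/mol; for either member a barrier is the height above the separated molecules; a free energy here means 298.15 K and an ideal gas at 1 atm for every molecule; the free energy, unlike the electronic energy, counts that two separate molecules give up free motion to reach one saddle point.

The barriers in electronic energy are 15.4 kcal/mol for the trimethylsilyl member and 11.6 kcal/mol for the 3-chlorophenyl member; the gap is 3.8 kcal/mol, and the lower barrier is the 3-chlorophenyl member's.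

In free energy one finds a barrier of 27.0 kcal/mol for the trimethylsilyl member and of 23.5 kcal/mol for the 3-chlorophenyl member: the 3-chlorophenyl member has the lower barrier, by 3.5 kcal/mol.

Going from electronic energy to free energy, the barrier of the trimethylsilyl member moves by +11.6 kcal/mol, that of the 3-chlorophenyl member by +11.9 kcal/mol; taken as the 3-chlorophenyl member's barrier less the trimethylsilyl member's, the gap is -3.8 kcal/mol in electronic energy and -3.5 kcal/mol in free energy, a move of 0.3 kcal/mol.

With 182 pairs of 139 reactions of this class counted, barriers move by 12.2 kcal/mol in the median, gaps by 0.6 kcal/mol, each taken without its sign; in eight of ten pairs the gap moves by 1.2 kcal/mol at most; 99 of the pairs have a gap that is called in electronic energy: in free energy the order is kept in 81 of these, turned round in 1 and too close to call in 17; this pair is among those counted.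

For a further pair of this class, the estimate of the gap in free energy is the gap in electronic energy, to within 1.2 kcal/mol in eight cases of ten; against a gap's 0.6 kcal/mol, a barrier's own median move is 12.2 kcal/mol: twice as much or more; the 1.2 kcal/mol comes from the spread of the gaps' moves and says nothing of the error of the harmonic treatment.

This pair's gap moves by 0.3 kcal/mol, within the allowance of 1.2 kcal/mol; the order of the two holds, with the 3-chlorophenyl member the lower in electronic energy as in free energy.

How often such an estimate holds was counted on some computed cases of the class; for further cases it may hold less often.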